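`[BH3-:3][NH3+:1].CC(C)/[CH:9]=[N:7]/C`

In the amine borane, B3 carries three hydrogens, H3 among them, and its neighbour N1 also carries three hydrogens, H1 among them; B3 and N1 are the only heavy atoms of this molecule, joined by a single bond and drawn with a negative formal charge on B3 and a positive one on N1. In the imine, C9 bears one hydrogen and an isopropyl group, N7 bears a methyl group and no hydrogen, and C9 and N7 are joined by a double bond. The labelled reaction is `[BH3-:3][NH3+:1].CC(C)/[CH:9]=[N:7]/C>>[BH2:3][NH2:1].CC(C)[CH2:9][NH:7]C`. The step drawn here, read from left to right, is a transfer of two hydrogens from an amine borane to an imine.

The two hydrogens start on different atoms of the amine borane and end on different atoms of the imine. Two bonds of the amine borane break: H1-N1 at the nitrogen end and B3-H3 at the boron end. Two new bonds form on the imine: H1-N7 and H3-C9. The hydrogen leaving N1 thus arrives at N7, and the hydrogen leaving B3 arrives at C9. C9-N7 drops to a single bond. No bond forms between a heavy atom of one molecule and a heavy atom of the other. The isopropyl group on C9, the methyl group on N7, and the remaining two hydrogens on each of B3 and N1 keep their bonds as drawn. The imine has become a secondary amine, in which C9 bears two hydrogens and N7 bears the former H1. The boron-nitrogen product carries two hydrogens on B3, two on N1, and zero formal charge on both atoms.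

Geometries from B3LYP-D3(BJ)/def2-SVP; on them electronic energies in the gas phase, barriers from the separated molecules. This step's barrier reads 4.7 kcal/mol at B3LYP-D3(BJ)/def2-SVP and 11.8 kcal/mol at ωB97M-V/def2-TZVP, a move by +7.1 kcal/mol. For that change the class's median is +7.1 kcal/mol over 44 steps computed alike; eight of ten lie between +6.5 kcal/mol and +8.5 kcal/mol; this step lies inside that span. For a next step of this class computed alike: add the class's median to the barrier at B3LYP-D3(BJ)/def2-SVP and allow for 1.4 kcal/mol: so near the sum came to the barrier at ωB97M-V/def2-TZVP in eight of ten or more of these steps. For this step too the sum came within the allowance: 11.8 kcal/mol, 0.0 kcal/mol from its barrier at ωB97M-V/def2-TZVP.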